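Look at what is drawn on the board. The nitrone `C/[N+:4]([O-:7])=[CH:1]/c1ccccc1Cl` has three atoms to watch: C1, N4 and O7. C1 carries a hydrogen and a phenyl ring with a chlorine on the ring carbon next to the point of attachment, and that ring is bonded directly to a reacting atom. N4 carries a methyl group and the formal positive charge, and O7 carries the formal negative charge. Now the partner, `COC[C:3]#[CH:6]`. Its triple bond joins C3 and C6. C3 bears the methoxymethyl group, and C6 is the bare terminal carbon with one hydrogen.

What can these two do with each other? Each end of the nitrone, C1 and O7, has to find an alkyne carbon, and you have two ways of pairing them. In the path named substituted carbon at carbon, C1-C3 and O7-C6 form: `C/[N+:4]([O-:7])=[CH:1]/c1ccccc1Cl.COC[C:3]#[CH:6]>>COC[C:3]1=[CH:6][O:7][N:4](C)[C@H:1]1c1ccccc1Cl`. That closes a five-membered ring and gives `COC[C:3]1=[CH:6][O:7][N:4](C)[C@H:1]1c1ccccc1Cl`. In the path named substituted carbon at oxygen, the alkyne swaps ends: C1-C6 and O7-C3 form, as in `C/[N+:4]([O-:7])=[CH:1]/c1ccccc1Cl.COC[C:3]#[CH:6]>>COC[C:3]1=[CH:6][C@H:1](c2ccccc2Cl)[N:4](C)[O:7]1`, and the product is `COC[C:3]1=[CH:6][C@H:1](c2ccccc2Cl)[N:4](C)[O:7]1`. Both paths make two new bonds from the same starting structures, and in both C1-N4 drops to a single bond and C3-C6 drops to a double bond. The difference lies in where the methoxymethyl group ends up: on the ring carbon bonded to C1, or on the ring carbon bonded to O7.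

Ask what someone would say from the structures alone. The forecaster reasoned that the methoxymethyl group would disturb the alkyne only weakly. It reasoned that the larger orbital lobe should lie on C6, and that C6 should then pair with C1 and C3 with O7. The forecaster thought that bringing C3 and its arm onto C1 would put two substituted centres together beside the chlorinated ring. The forecaster reasoned that putting C3 on the oxygen would keep the two substituents apart across the ring. The forecaster expected that the substituted carbon at oxygen path would have the lower barrier. The forecaster judged that both influences would be mild, and it guessed a figure for the gap between the two barriers.

Here the level is ωB97M-V/def2-TZVP//B3LYP-D3(BJ)/def2-SVP in the gas phase, energies are told in electronic energy and a barrier is measured from the separated molecules, save where something else is named. On the order of the two barriers, the blind forecast that the substituted carbon at oxygen path would have the lower barrier holds: the barrier in electronic energy above the separated molecules at ωB97M-V/def2-TZVP//B3LYP-D3(BJ)/def2-SVP in the gas phase on the substituted carbon at carbon path, 13.8 kcal/mol, is higher than that on the substituted carbon at oxygen path, 12.0 kcal/mol. The blind forecast of 2.5 kcal/mol for the gap by which the substituted carbon at oxygen path would lie below the other, both barriers taken in electronic energy above the separated molecules at ωB97M-V/def2-TZVP//B3LYP-D3(BJ)/def2-SVP in the gas phase, came out 0.7 kcal/mol too large, which counts as a hit.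

Where does that leave the two paths? The substituted carbon at oxygen path is favoured over the substituted carbon at carbon path, of the paths computed. As a computed gap, the barrier in electronic energy above the separated molecules at ωB97M-V/def2-TZVP//B3LYP-D3(BJ)/def2-SVP in the gas phase of the substituted carbon at oxygen path lies 1.8 kcal/mol below that of the substituted carbon at carbon path. And the two products? The reaction energy in electronic energy between the separate, relaxed molecules of the two sides at ωB97M-V/def2-TZVP//B3LYP-D3(BJ)/def2-SVP in the gas phase on the substituted carbon at carbon path, -49.6 kcal/mol, and that on the substituted carbon at oxygen path, -50.4 kcal/mol, are about the same.

Now go back to the saddle points, where each path holds its reacting atoms in a ring of five atoms. For what you are about to read, by bond order is meant the Wiberg bond order in the IAO basis, by charge the IAO charge, at B3LYP-D3(BJ)/def2-SVP. Where on the path do these structures stand? The transition state is early in both paths. How do the two compare overall? The two paths are about the same in the mean share of their change in bond order that the two forming bonds have made and the charge on C1, all at the transition state.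

So look for what differs, and begin with the balance between the two forming bonds. O7-C6 and C1-C3 are about equally far along at the transition state of the substituted carbon at carbon path. Set the paths side by side on synchronicity: the synchronicity at the transition state of the substituted carbon at oxygen path, 0.91, is smaller than that at the transition state of the substituted carbon at carbon path, 0.97.

What about the atoms of the alkyne and the oxygen? Begin at the oxygen: the charge on O7 at the transition state of the substituted carbon at carbon path, -0.41 e, is more positive than that at the transition state of the substituted carbon at oxygen path, -0.44 e. On C3 and C6 of the substituted carbon at carbon path, the calculation has a charge of -0.11 e on C3 at the transition state of the substituted carbon at carbon path and a charge of -0.15 e on C6. On the substituted carbon at oxygen path, the same two atoms show a charge of 0.01 e on C3 at the transition state of the substituted carbon at oxygen path and a charge of -0.27 e on C6.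

Finally, take the two barriers once more: the barrier in electronic energy above the separated molecules at B3LYP-D3(BJ)/def2-SVP in the gas phase on the substituted carbon at carbon path, 9.0 kcal/mol, and that on the substituted carbon at oxygen path, 8.1 kcal/mol, are about the same.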